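For the step `O=[C:5]1[C@@H:4]2[C:7](c3ccccc3)=[CH:11][C@H:1]([O:8]1)[CH:9]=[C:2]2Cl>>O=[C:5]=[O:8].Cl[c:2]1[cH:4][c:7](-c2ccccc2)[cH:11][cH:1][cH:9]1`, which bonds change, in what order, and how high is the barrier?

C4 and C1 are the bridgeheads of the bicycle, and three two-atom bridges join them: C5-O8, C7-C11 and C2-C9. The carbonyl carbon C5 is bonded to C4, and the ring oxygen O8 is bonded to C1. C4 carries a hydrogen and stands between C7, which bears the phenyl group, and C2, which bears the chlorine. C1 also carries a hydrogen, and its carbon neighbours C11 and C9 each carry one too. C7 to C11 and C2 to C9 are drawn as double bonds. Two bonds break, C4-C5 and C1-O8. C5 and O8 leave as carbon dioxide, and the six carbons C1, C2, C4, C7, C9 and C11 remain as a benzene ring with its chlorine and phenyl group.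

As drawn, from left to right, this step is a retro-Diels-Alder loss of carbon dioxide from the bicyclic adduct of a 2-pyrone and an alkyne.

The forecaster reasoned that two weak bridge bonds would be traded for a benzene ring and carbon dioxide, and it thought this exchange should be strongly favourable. It expected that gain to pull the transition state toward the reactant side, so the transition state should be early. The forecaster reasoned that charge could flow into the leaving fragment as C1-O8 stretched. The ring would then take on the character of an allyl-like cation. The forecaster thought C4-C5 would lack such help and would lag. It expected C4-C5 to complete the separation from the same single transition state, with no intermediate and in one stage. The forecaster thought the chlorine and phenyl groups should lower the barrier somewhat, since they would conjugate with the developing ring.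

For the path itself, barriers are counted from the minimum at the reactant end of the path; unless something else is named they are given in electronic energy, in the gas phase, at B3LYP-D3(BJ)/def2-SVP. Throughout, bond orders are Wiberg bond orders in the IAO basis.

Take the two bridge bonds C4-C5 and C1-O8: 1% into the stretch of the path in which the bonds change, the electronic energy at B3LYP-D3(BJ)/def2-SVP in the gas phase stands at 3.9 kcal/mol above the minimum at the reactant end of the path; C4-C5 is 1.56 Å long (bond order 0.88), C1-O8 is 1.57 Å long (0.81).

Where does the transition state lie? The transition state lies at 34% of the stretch of the path in which the bonds change. The blind forecast that the transition state would be early holds: judged by how far the bond changes have come at the transition state, 36% on average (under 40% early, over 60% late), the transition state is early; the per cent of the stretch says where it lies on the way, which is another measure.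

Do C1-O8 and C4-C5 change together or one after the other? The blind forecast that C1-O8 would change before C4-C5 along the path holds: along the path C1-O8 changes before C4-C5. C1-O8 reaches half of its change at 34% of the stretch of the path in which the bonds change, and C4-C5 reaches half of its change at 54% of that stretch. On the shape of the path, the blind forecast that the path would run in one stage holds: along the path the bonds change in one stage.

How high is the barrier? The calculation gives a 17.7 kcal/mol barrier in electronic energy above the minimum at the reactant end of the path at ωB97M-V/def2-TZVP//B3LYP-D3(BJ)/def2-SVP in the gas phase. Beside it stands a 12.8 kcal/mol barrier in electronic energy above the minimum at the reactant end of the path at B3LYP-D3(BJ)/def2-SVP in the gas phase. The blind forecast of 27.0 kcal/mol for the barrier in electronic energy above the minimum at the reactant end of the path at B3LYP-D3(BJ)/def2-SVP in the gas phase came out 14.2 kcal/mol too high.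

Consider C4-C5 and C1-O8 once more: 78% into the stretch of the path in which the bonds change, the electronic energy at B3LYP-D3(BJ)/def2-SVP in the gas phase stands at 10.2 kcal/mol below the minimum at the reactant end of the path; C4-C5 is 2.13 Å long (bond order 0.20), C1-O8 is 2.28 Å long (0.05). The point at 78% of that stretch is not the path's end: its energy stands 42.5 kcal/mol above the minimum at the product end of the path. The step has a reaction energy of -52.7 kcal/mol in electronic energy between the minima at the two ends of the path at B3LYP-D3(BJ)/def2-SVP in the gas phase.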